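A: In `CC(=O)c1ccc(/[CH:8]=[CH:9]\[CH2:4][SiH3:5])cc1>>CC(=O)c1ccc([C@H:8]([CH:9]=[CH2:4])[SiH3:5])cc1`, Si5-C8 forms and Si5-C4 breaks.

The step drawn here, read from left to right, is a 1,3-silyl shift of an allylsilane.

B: What else changes in the drawing, and what sits on the reacting atoms?

A: C4-C9 rises to a double bond and C9-C8 drops to a single bond. Si5 carries three hydrogens. C8 carries the benzene ring, with an acetyl group in the para position. The ring and the acetyl group keep all their bonds as drawn.

B: So the silicon travels from one end of a three-carbon chain to the other. Does it let go of one end while it reaches for the other? And how long are its two contacts on the way?

A: The path begins with an Si5-C4 distance of 1.91 Å at the reactant end of the path and closes with an Si5-C8 distance of 1.91 Å at the product end of the path. At the saddle point, Si5-C8 at the transition state, 2.41 Å, and Si5-C4, 2.43 Å, are about the same.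

B: Is the silicon then bound equally to both ends? How far has each bond come?

A: The charges are IAO charges and the bond orders are of Wiberg's kind, in the IAO basis, at B3LYP-D3(BJ)/def2-SVP. The saddle point has a bond order of 0.21 for Si5-C8 at the transition state and a bond order of 0.21 for Si5-C4. Measured against each bond's own change, Si5-C8 stands at 22% of its change in bond order, while Si5-C4 stands at 77% of its change in bond order.

B: And the chain between the two ends?

A: Its two bonds show a bond order of 1.31 for C4-C9 and a bond order of 1.21 for C9-C8.

B: Which of the two silicon bonds moves sooner, and does anything interrupt the path?

A: Along the path Si5-C4 changes before Si5-C8. The calculation assigns a synchronicity of 0.44 at the transition state, and the path runs in one stage.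

B: Where between reactant and product does the transition state lie?

A: On average the two forming and breaking bonds stand at 49% of their change in bond order at the transition state, and this is a central transition state.

B: What motion carries the silicon across?

A: The saddle point has a single imaginary frequency of 306i cm-1. Here Si5-C8 makes up 45% of the stretching of the two forming and breaking bonds in the imaginary mode, and Si5-C4 makes up 55% of the stretching of the two forming and breaking bonds in the imaginary mode.

B: What happens to the charge on the migrating silicon and on the two chain ends?

A: The calculation takes us from Si5 with a charge of 0.64 e at the reactant end of the path to Si5 with a charge of 0.74 e at the transition state. The end it leaves goes from C4 with a charge of -0.51 e at the reactant end of the path to C4 with a charge of -0.40 e at the transition state. The end it approaches goes from C8 with a charge of -0.16 e at the reactant end of the path to C8 with a charge of -0.26 e at the transition state.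

B: How high is the climb to that point?

A: What follows is electronic energy at ωB97M-V/def2-TZVP on geometries from B3LYP-D3(BJ)/def2-SVP in the gas phase wherever nothing else is named, with each barrier counted from the reactant at its lowest located minimum. The computed climb comes to a barrier of 47.8 kcal/mol in electronic energy above the reactant at its lowest located minimum at ωB97M-V/def2-TZVP//B3LYP-D3(BJ)/def2-SVP in the gas phase.

B: And where does the step end?

A: It ends with a reaction energy in electronic energy between the separate, relaxed molecules of the two sides at ωB97M-V/def2-TZVP//B3LYP-D3(BJ)/def2-SVP in the gas phase that comes to 3.2 kcal/mol.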